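`N#Cc1ccc([C:9](/[CH:4]=[CH:6]\[CH:8]=[CH2:7])=[CH2:5])cc1>>N#Cc1ccc([C:9]2=[CH:4][CH:6]=[CH:8][CH2:7][CH2:5]2)cc1`

`c1ccc(O[C:9](/[CH:4]=[CH:6]\[CH:8]=[CH2:7])=[CH2:5])cc1>>c1ccc(O[C:9]2=[CH:4][CH:6]=[CH:8][CH2:7][CH2:5]2)cc1`

As drawn, from left to right, either reaction is a 6 pi electrocyclic ring closure.

The single change between the two structures lies on C9: the 4-cyanophenyl member carries a 4-cyanophenyl group there, joined through a ring carbon, and the phenoxy member carries a phenoxy group, joined through its oxygen. The rest of each molecule is one open-chain conjugated triene, a row of six carbons running C5, C9, C4, C6, C8, C7, with double bonds C9-C5, C6-C4 and C7-C8; the central one, C6-C4, is drawn cis. In both members the two chain ends, C7 and C5, are methylene carbons, and the new sigma bond C7-C5 forms between them. No bond breaks outright. C7-C8, C6-C4 and C9-C5 each drop to a single bond, while C8-C6 and C4-C9 each rise to a double bond. The changed group therefore sits on a reacting atom of the triene, directly next to C5, one end of the new bond. Each product is a cyclohexadiene, a six-membered carbon ring with two double bonds in conjugation. The group stays on C9 in the product, now a ring carbon, and C5 and C7 are the two saturated ring positions, with C5 next to C9.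

Both media use one set of geometries, optimised in the gas phase; every barrier below is an electronic energy at B3LYP-D3(BJ)/def2-SVP; for either member a barrier is the height above the reactant at its lowest located minimum; gaps of 1.0 kcal/mol or less are left uncalled.

The 4-cyanophenyl member comes to a barrier of 23.8 kcal/mol in the gas phase, the phenoxy member to one of 26.9 kcal/mol, a gap of 3.1 kcal/mol with the 4-cyanophenyl member as the lower.

In a conductor-like polarizable continuum model of acetonitrile the calculation gives 23.5 kcal/mol for the 4-cyanophenyl member and 26.7 kcal/mol for the phenoxy member; the gap is 3.2 kcal/mol, and the lower barrier is the 4-cyanophenyl member's.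

With the change of medium the 4-cyanophenyl member's barrier moves by -0.3 kcal/mol and the phenoxy member's by -0.2 kcal/mol; the gap between the two, counted as the phenoxy member's barrier less the 4-cyanophenyl member's, changes from +3.1 kcal/mol to +3.2 kcal/mol, by 0.1 kcal/mol.

Across 108 counted pairs of 88 reactions in this class, the median size of a barrier's move is 0.2 kcal/mol, that of a gap's move 0.2 kcal/mol; 0.5 kcal/mol or less is the move of eight gaps in ten; the order that is called in the gas phase, in 74 pairs, stands in the conductor-like model of acetonitrile in 67, is turned round in none and is too close to call in 7; this pair is among those counted.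

With a further pair of the class in view, the gap in the gas phase carries over to the conductor-like model of acetonitrile as it is, within 0.5 kcal/mol in eight cases of ten; a barrier by itself moves by 0.2 kcal/mol in the median, no further than a gap (0.2 kcal/mol); these numbers are on the change of medium alone, not on how true the continuum model is.

Worked on this pair: a move of 0.1 kcal/mol, within the allowance of 0.5 kcal/mol; the pair's order holds: the 4-cyanophenyl member has the lower barrier in the gas phase and in the conductor-like model of acetonitrile.

How often such an estimate holds was counted on some computed cases of the class; for further cases it may hold less often.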